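`FC(F)(F)[C:1]#[CH:3].C[B:6](C)[Cl:7]>>C[B:6](C)/[C:1](C(F)(F)F)=[CH:3]\[Cl:7]`

`Cl[C:1]#[CH:3].C[B:6](C)[Cl:7]>>C[B:6](C)/[C:1](Cl)=[CH:3]\[Cl:7]`

As drawn, from left to right, either reaction is a haloboration of an alkyne, boron and the halogen adding to one side over four centres.

Both members share the boron partner, `C[B:6](C)[Cl:7]`, in which B6 carries two methyl groups and Cl7. Both also start from a terminal alkyne, with a triple bond between C1 and C3 and a hydrogen on C3. In each member, C1-B6 forms, C3-Cl7 forms and B6-Cl7 breaks, so Cl7 ends on C3 and boron ends on C1. The link between C1 and C3 is drawn as a triple bond on the left and as a double bond on the right.

The one group that is changed is the substituent on C1. The trifluoromethyl member, `[CH:3]#[C:1]C(F)(F)F`, carries a trifluoromethyl group there. The chloro member, `[CH:3]#[C:1]Cl`, carries a chlorine atom there, a different atom from Cl7. Either group is bonded directly to C1, a reacting atom, and its own bond to C1 neither forms nor breaks.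

The product of the trifluoromethyl member is `C[B:6](C)/[C:1](=[CH:3]\[Cl:7])C(F)(F)F`, and that of the chloro member is `C[B:6](C)/[C:1](Cl)=[CH:3]\[Cl:7]`. Each is an alkene in which C1 bears boron with its two methyl groups as well as the changed group, and C3 bears Cl7 and hydrogen. As drawn, B6 and Cl7 lie on the same side of the double bond.

The two barriers have the same kind of zero: the separated molecules; the numbers compared are electronic energies at B3LYP-D3(BJ)/def2-SVP; each structure is the one optimised in the gas phase, with the solvent model added by a single-point calculation; two barriers that lie 1.0 kcal/mol or less apart count as too close to call.

In the gas phase, the trifluoromethyl member has a barrier of 15.9 kcal/mol and the chloro member one of 18.1 kcal/mol: the two lie 2.2 kcal/mol apart, and the trifluoromethyl member has the lower barrier.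

The trifluoromethyl member comes to a barrier of 15.7 kcal/mol in a conductor-like polarizable continuum model of toluene, the chloro member to one of 17.8 kcal/mol: the trifluoromethyl member has the lower barrier, by 2.1 kcal/mol.

The change from the gas phase to the conductor-like model of toluene moves the trifluoromethyl member's barrier by -0.2 kcal/mol and the chloro member's by -0.3 kcal/mol; the chloro member's barrier less the trifluoromethyl member's makes a gap of +2.2 kcal/mol before the change and of +2.1 kcal/mol after, a move of 0.1 kcal/mol.

For the 50 pairs counted in this class, which 59 reactions make up, the same change of medium moves a barrier by 1.9 kcal/mol in the median and a pair's gap by 0.2 kcal/mol, sizes without sign; eight of ten gaps move by 1.0 kcal/mol or less; 34 of the pairs have a gap that is called in the gas phase: in the conductor-like model of toluene the order is kept in 32 of these, turned round in none and too close to call in 2; this pair is among those counted.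

With a further pair of the class in view, take the gap in the gas phase as the estimate of the gap in the conductor-like model of toluene, usually to within 1.0 kcal/mol; a single barrier is another matter: its median move, 1.9 kcal/mol, is at least twice the gap's, 0.2 kcal/mol; these numbers are on the change of medium alone, not on how true the continuum model is.

The gap of this pair moves by 0.1 kcal/mol, which lies within the 1.0 kcal/mol that covers eight cases of ten; the order of the two holds, with the trifluoromethyl member the lower in the gas phase as in the conductor-like model of toluene.

How often such an estimate holds was counted on some computed cases of the class; for further cases it may hold less often.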